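In `CC(C)C[C@H:6](C)[C:9](=O)[CH:2]=[N+:7]=[N-:4]>>CC(C)C[C@H:6](C)[CH:2]=[C:9]=O.[N:7]#[N:4]`, the bonds to be made and broken are these: C6-C2 forms, while C6-C9 and C2-N7 break. As drawn, from left to right, this step is a Wolff rearrangement. On the left stands a single molecule, a diazo ketone. Its carbonyl carbon C9 bears the oxygen and has C6 and C2 as its two carbon neighbours. C2 carries one hydrogen and the diazo group, in which N7, bonded to C2, has the formal positive charge and the terminal N4 has the formal negative charge. C6 is drawn as a stereocentre; besides C9 it carries one hydrogen, a methyl group and an isobutyl group. On the right stand two molecules. One is a ketene, in which C6 has passed from C9 to C2. C2 there bears C6 and one hydrogen, and C9 has the oxygen and C2 as its only neighbours. C9-C2 rises to a double bond. The other molecule is dinitrogen, which carries no formal charge: N7 and N4, drawn with a double bond in the diazo group, are drawn with a triple bond here. Electronic energies in the gas phase are used throughout; one set of geometries, optimised at B3LYP-D3(BJ)/def2-SVP, serves both levels; reaction energies are differences between the separate, relaxed molecules of the two sides. For this step the calculation gives a reaction energy of -21.9 kcal/mol at B3LYP-D3(BJ)/def2-SVP and of -34.3 kcal/mol at ωB97M-V/def2-TZVP; that is a shift of -12.4 kcal/mol. In this class, with 110 steps counted, the shift has its median at -11.2 kcal/mol; -12.1 kcal/mol to -10.9 kcal/mol holds eight of ten; this step, one of those counted, lies under that span. With a further step of this class in hand, take 11.2 kcal/mol off the value at B3LYP-D3(BJ)/def2-SVP, and the result estimates its reaction energy at ωB97M-V/def2-TZVP; the margin is 0.9 kcal/mol, as far as that span reaches from the median; the margin is on the shift between the two levels alone, not on how accurate either level is. On this step: -21.9 kcal/mol less 11.2 kcal/mol gives -33.1 kcal/mol, where ωB97M-V/def2-TZVP gives -34.3 kcal/mol, a gap of 1.2 kcal/mol, outside the margin.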